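Start with what the drawing puts at the reacting atoms: `CC(=O)[N-:4][N+:7](C)=[CH2:1].C[C:9]#[C:2]Br>>CC(=O)[N:4]1[N:7](C)[CH2:1][C:2](Br)=[C:9]1C`. The step drawn here, read from left to right, is a 1,3-dipolar cycloaddition of an azomethine imine to an alkyne.

What do you have on the left? One molecule, `CC(=O)[N-:4][N+:7](C)=[CH2:1]`, is a three-atom unit: N4 carries the acetyl group and a formal negative charge, N7 carries a methyl group and a formal positive charge, and C1 is a methylene end, double-bonded to N7. The other molecule, `C[C:9]#[C:2]Br`, is an alkyne with a bromine atom on C2 and a methyl group on C9. And on the right? You have one molecule, `CC(=O)[N:4]1[N:7](C)[CH2:1][C:2](Br)=[C:9]1C`, with no formal charges and a five-membered ring: N4 is bonded to N7, N7 to C1, C1 to C2, C2 to C9, and C9 back to N4. Which bonds are new? Two bonds form, C1-C2 and N4-C9: the carbon with two hydrogens links to the carbon with the bromine, and the nitrogen with the acetyl group links to the carbon with the methyl group. Which bonds are gone? No bond is lost outright. C1-N7 drops to a single bond, and C2-C9, a triple bond on the left, is a double bond on the right.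

The comparison is of electronic energies in the gas phase; the geometries come from B3LYP-D3(BJ)/def2-SVP and stay the same at both levels; reaction energies are differences between the separate, relaxed molecules of the two sides. At M06-2X/def2-TZVP this step's reaction energy is -64.4 kcal/mol; at ωB97M-V/def2-TZVP it is -68.3 kcal/mol: a shift of -3.9 kcal/mol. Within the class, over 137 counted steps, the shift has a median of -3.2 kcal/mol, eight of ten from -4.0 kcal/mol to -2.5 kcal/mol; among those counted, this step lies inside that span. As to a further step of the class, the reaction energy at ωB97M-V/def2-TZVP is estimated as the one at M06-2X/def2-TZVP less 3.2 kcal/mol, give or take 0.8 kcal/mol, as far as that span reaches from the median; the margin is on the shift between the two levels alone, not on how accurate either level is. Worked on this step, -64.4 kcal/mol less 3.2 kcal/mol makes -67.6 kcal/mol; at ωB97M-V/def2-TZVP the calculation gives -68.3 kcal/mol; the two values lie 0.7 kcal/mol apart, inside the margin.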